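`COC(=O)C[C@@:7]1([Br:4])[N:1]=[N:9]1`

What has to be made and broken among C7, N1 and N9 in `COC(=O)C[C@@:7]1([Br:4])[N:1]=[N:9]1>>COC(=O)C[C:7][Br:4].[N:1]#[N:9]`? The step drawn here, read from left to right, is a loss of dinitrogen from a diazirine to a carbene. You have two bonds to break, C7-N1 and C7-N9. Does any pair of atoms that stood apart on the left come to be bonded on the right? None does. What is the molecule on the left? It is a three-membered ring of one carbon and two nitrogens, with a double bond between the nitrogens. And what does the ring carbon carry? C7 bears Br4 and a methylene group, and that methylene group bears a methyl ester. On the right you have two molecules. One is `COC(=O)C[C:7][Br:4]`, in which C7 has two neighbours, Br4 and the methylene carbon. The other is `[N:1]#[N:9]`, dinitrogen, made of N1 and N9, and there N1-N9 is a triple bond. Electronic energies in the gas phase are used throughout; by reaction energy is meant the difference between the separate, relaxed molecules of the two sides; both levels are run on one set of geometries, from B3LYP-D3(BJ)/def2-SVP. The reaction energy of this step is 11.8 kcal/mol at M06-2X/def2-TZVP, 9.7 kcal/mol at ωB97M-V/def2-TZVP: the reaction energy shifts by -2.1 kcal/mol. Over 107 counted steps of this class, the same change of level shifts the reaction energy by -2.6 kcal/mol in the median, by -2.9 kcal/mol to -1.8 kcal/mol in eight of ten; among those counted, this step lies inside that span. With a further step of this class in hand, the estimate of the reaction energy at ωB97M-V/def2-TZVP is the value at M06-2X/def2-TZVP less 2.6 kcal/mol, with a margin of 0.8 kcal/mol, that span's farthest reach from its median; it is the shift's spread that the margin measures: how near either level comes to the true value is another matter. Worked on this step, 11.8 kcal/mol less 2.6 kcal/mol makes 9.2 kcal/mol; the value computed at ωB97M-V/def2-TZVP is 9.7 kcal/mol; the difference, 0.5 kcal/mol, is inside the margin.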